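Let us begin with what the two paths share, and put the starting pair on the board: `C/[N+:4]([CH2-:7])=[CH:8]/[C:6](C)=[O:2]` and `CC[C:1]#[CH:9]`. Take the nitrogen compound. N4 carries a methyl group and stands between two carbons. On one side is C7, the methylene end, with the formal negative charge. On the other is C8, joined to N4 by a double bond and carrying the acetyl group through C6. N4 itself bears the formal positive charge. Now the alkyne. C1 carries the ethyl group, while C9 carries a hydrogen.

Whichever way this pair meets, two new carbon-carbon bonds form, and the product holds a five-membered ring with one nitrogen in it. C7 and C8 are the two carbons that reach for the alkyne, N4-C8 drops from a double to a single bond, and C1-C9 is the double bond of the ring in each product. All of that is common ground.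

The fork lies in which alkyne carbon goes to which end. Here is the substituted carbon at substituted carbon path, `C/[N+:4]([CH2-:7])=[CH:8]/[C:6](C)=[O:2].CC[C:1]#[CH:9]>>CC[C:1]1=[CH:9][CH2:7][N:4](C)[C@@H:8]1[C:6](C)=[O:2]`. C8-C1 and C7-C9 form, joining the carbon with the acetyl group to the carbon with the ethyl group, and the product is `CCC1=CCN(C)[C@@H]1C(C)=O`. Here is the substituted carbon at unsubstituted carbon path, `C/[N+:4]([CH2-:7])=[CH:8]/[C:6](C)=O.CC[C:1]#[CH:9]>>CC[C:1]1=[CH:9][C@@H:8]([C:6](C)=O)[N:4](C)[CH2:7]1`. C8-C9 and C7-C1 form, joining the carbon with the acetyl group to the carbon with the hydrogen, and the product is `CCC1=C[C@@H](C(C)=O)N(C)C1`.

We have the same questions for both. How long are the new bonds at the saddle point? How far have they come? How high is each barrier, and can we name one path over the other? In the calculation, both transition states have the carbonyl of the acetyl group turned s-cis to the reacting N4-C8 double bond.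

We walk along the substituted carbon at substituted carbon path to its saddle point. Which new bond is the shorter there? C7-C9 at the transition state of the substituted carbon at substituted carbon path, 2.24 Å, is shorter than C8-C1, 2.59 Å. To ask how far the bonds have come, we need a measure: the bond orders are of Wiberg's kind, in the IAO basis, at B3LYP-D3(BJ)/def2-SVP. On that measure, the two forming bonds have made 24% of their change in bond order on average at the transition state of the substituted carbon at substituted carbon path.

Now we walk the other path and put the same questions. C7-C1 at the transition state of the substituted carbon at unsubstituted carbon path, 2.28 Å, is shorter than C8-C9, 2.50 Å, and the two forming bonds have made 24% of their change in bond order on average at the transition state of the substituted carbon at unsubstituted carbon path.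

With both saddle points drawn, we turn to their heights. The setting, unless another is named: electronic energy, ωB97M-V/def2-TZVP//B3LYP-D3(BJ)/def2-SVP, the gas phase; a barrier is measured from the separated molecules. Setting the two paths side by side, the barrier in electronic energy above the separated molecules at ωB97M-V/def2-TZVP//B3LYP-D3(BJ)/def2-SVP in the gas phase on the substituted carbon at unsubstituted carbon path, 7.5 kcal/mol, and that on the substituted carbon at substituted carbon path, 7.2 kcal/mol, are about the same. As a gap, the barrier in electronic energy above the separated molecules at ωB97M-V/def2-TZVP//B3LYP-D3(BJ)/def2-SVP in the gas phase of the substituted carbon at substituted carbon path and that of the substituted carbon at unsubstituted carbon path lie 0.3 kcal/mol apart, which counts as about the same. For the verdict, the substituted carbon at substituted carbon path and the substituted carbon at unsubstituted carbon path lie too close to name a winner.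

What, then, can we say of the two saddle points themselves? Where on its path does each one stand? The transition state is early in both paths. How do the forming bonds compare between the paths? The mean share of their change in bond order that the two forming bonds have made at the transition state of the substituted carbon at unsubstituted carbon path, 24%, and that at the transition state of the substituted carbon at substituted carbon path, 24%, are about the same. And the synchronicity of the two new bonds at each saddle point? The synchronicity at the transition state of the substituted carbon at substituted carbon path, 0.76, is smaller than that at the transition state of the substituted carbon at unsubstituted carbon path, 0.84.

Let us look across to the two ring products. The reaction energy in electronic energy between the separate, relaxed molecules of the two sides at ωB97M-V/def2-TZVP//B3LYP-D3(BJ)/def2-SVP in the gas phase on the substituted carbon at unsubstituted carbon path, -71.0 kcal/mol, and that on the substituted carbon at substituted carbon path, -71.4 kcal/mol, are about the same.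

One last entry goes on the board, for the same two saddle points at the level of their geometries: the barrier in electronic energy above the separated molecules at B3LYP-D3(BJ)/def2-SVP in the gas phase on the substituted carbon at unsubstituted carbon path, 4.4 kcal/mol, and that on the substituted carbon at substituted carbon path, 3.6 kcal/mol, are about the same.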